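Which bonds have to be made and broken, by atom label, in `CC(=O)O[C:2]1=[CH:1][CH2:9][N:6]=[N:3][C@@H:8]1C>>CC(=O)O/[C:2]([CH:1]=[CH2:9])=[CH:8]\C.[N:6]#[N:3]`? C9-N6 and C8-N3 break, and no bond forms between atoms that were apart.

The step drawn here, read from left to right, is a retro-Diels-Alder loss of dinitrogen from a 3,6-dihydropyridazine to a diene.

What are the molecules? The reactant is a six-membered ring holding two adjacent nitrogen atoms joined by a double bond. The products are an open-chain diene and dinitrogen.

What happens to the other bonds between the ring atoms? C1-C2 drops to a single bond. C9-C1 rises to a double bond. C2-C8 rises to a double bond. N3-N6 rises to a triple bond.

What sits at the reacting atoms? C2 carries an acetoxy group through its ester oxygen. C8 is a stereocentre with one hydrogen and a methyl group. C1 carries one hydrogen. C9 is a methylene carbon in the ring and the terminal methylene of the diene. N3 and N6 carry no hydrogen. In the drawn product, the acetoxy oxygen on C2 and the methyl group on C8 stand on one side of C2-C8.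

Each barrier stands above the reactant at its lowest located minimum; every structure stays as optimised in the gas phase; a solvent model changes the energy alone; barriers are told in electronic energy, at B3LYP-D3(BJ)/def2-SVP. For this step a barrier of 8.4 kcal/mol in the gas phase stands beside one of 9.8 kcal/mol in a conductor-like polarizable continuum model of acetonitrile: a change of +1.4 kcal/mol. Looking at all 345 counted steps of this class, the same change of medium shifts the barrier by +1.9 kcal/mol in the median, and by +0.8 kcal/mol to +2.3 kcal/mol in eight of ten; this step belongs to those counted and lies within that span. For a further step that belongs to this class, the barrier in the gas phase plus 1.9 kcal/mol serves as the estimate of the one in the conductor-like model of acetonitrile; that estimate has a margin of 1.1 kcal/mol (so far does the span reach from its median); no error of a continuum model is in that margin, only the spread of the shift; more than half of the median shift is margin here (1.1 kcal/mol of 1.9 kcal/mol): the direction carries to a further step, the size much less so. Carried out on this step, the rule gives 8.4 kcal/mol plus 1.9 kcal/mol, that is 10.3 kcal/mol, beside 9.8 kcal/mol computed in the conductor-like model of acetonitrile; the two lie 0.5 kcal/mol apart, inside the margin; had nothing been added, 1.4 kcal/mol would lie between the two.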